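`FC(F)(F)C(F)(F)[CH2:9][CH2:4][O:5][CH:6]=[O:2]`

The bond to be made is H9-O2, and the bonds to be broken are H9-C9 and C4-O5, all in the reaction as drawn: `FC(F)(F)C(F)(F)[CH2:9][CH2:4][O:5][CH:6]=[O:2]>>[OH:2][CH:6]=[O:5].FC(F)(F)C(F)(F)[CH:9]=[CH2:4]`. As drawn, from left to right, this step is an ester pyrolysis (syn elimination of an acid from a carboxylic or carbonic ester).

The reactant `[O:2]=[CH:6][O:5][CH2:4][CH2:9]C(F)(F)C(F)(F)F` is the formate ester of an open-chain fluorinated alcohol. Its formyl end is built around C6, which bears one hydrogen, a double bond to O2 and a single bond to O5. O5 links this group to C4, a methylene carbon. C4 is bonded to C9, a second methylene carbon, and H9 is one of the two hydrogens on C9. C9 also bears a pentafluoroethyl group, a difluoromethylene carbon capped by a trifluoromethyl group. All five fluorine atoms stand on these two carbons, and none stands on C4, C6 or C9.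

Six atoms take part in the change: H9, O2, C6, O5, C4 and C9. At the saddle point these reacting atoms form a ring of six atoms. In the same step, C9-C4 rises to a double bond, O5-C6 rises to a double bond, and C6-O2 drops to a single bond. The carbon-fluorine bonds and the link between C9 and the pentafluoroethyl group are the same on both sides of the arrow, and C6 keeps its hydrogen.

The products are formic acid `[O:5]=[CH:6][OH:2]`, in which O2 now bears the former H9 and O5 is the carbonyl oxygen, and the alkene `[CH2:4]=[CH:9]C(F)(F)C(F)(F)F`, in which C9 bears one hydrogen and the pentafluoroethyl group and C4 is a methylene end.

In this class one molecule passes through the saddle point; level, geometries and harmonic frequencies: B3LYP-D3(BJ)/def2-SVP, gas phase; both barriers count from the reactant at its lowest located minimum. Added here is the change in zero-point energy, the energy that a molecule's vibrations keep even at absolute zero. 45.8 kcal/mol in electronic energy, 41.0 kcal/mol with zero-point energy: a correction of -4.8 kcal/mol. Over 208 counted reactions of the class: a median of -4.7 kcal/mol, -5.1 kcal/mol to -4.2 kcal/mol for four in five. What to try on a further reaction of the class: take off 4.7 kcal/mol, allow a margin of 0.5 kcal/mol; at least four cases in five stayed inside that. What the median correction gives here, 41.1 kcal/mol, misses the computed 41.0 kcal/mol by 0.1 kcal/mol: inside the margin.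

How often such an estimate holds was counted on some computed cases of the class; for further cases it may hold less often.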